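`[BH3-:1][NH3+:4].C1CC1[N:6]=[CH2:7]`

Both partners are small, and the structures as drawn place every reacting atom plainly. One partner carries a three-membered carbon ring. That ring stands on N6, the imine nitrogen, and N6 is doubly bonded to C7, a methylene end with two hydrogens and no other substituent. The other partner has two heavy atoms, B1 and N4, joined by a single bond. B1 bears three hydrogens, H1 among them, and a formal negative charge; N4 bears three hydrogens, H4 among them, and a formal positive charge. No carbon group stands on either of these atoms. The reaction as drawn runs `[BH3-:1][NH3+:4].C1CC1[N:6]=[CH2:7]>>[BH2:1][NH2:4].C1CC1[NH:6][CH3:7]`. As drawn, from left to right, this step is a transfer of two hydrogens from an amine borane to an imine.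

Read from the drawing, H4 moves from N4 to N6, while H1 moves from B1 to C7. H4-N6 forms and H1-C7 forms; H4-N4 breaks and B1-H1 breaks. C7-N6 drops to a single bond. The three-membered ring stays on N6 on both sides of the drawing, and B1 and N4 stay bonded to each other.

Following these changes along the path takes two conventions. Barriers are counted from the complex of the two partners; unless something else is named they are given in electronic energy, in the gas phase, at B3LYP-D3(BJ)/def2-SVP. The bond orders are of Wiberg's kind, in the IAO basis and the charges are IAO charges.

Attention now goes to H4 and H1, the two atoms that change partners. 3% into the stretch of the path in which the bonds change, the electronic energy at B3LYP-D3(BJ)/def2-SVP in the gas phase stands at 10.5 kcal/mol above the complex of the two partners; H4-N6 is 1.69 Å long (bond order 0.13), H1-C7 is 1.98 Å long (0.07), H4-N4 is 1.05 Å long (0.77), B1-H1 is 1.23 Å long (0.89).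

Where does the transition state lie? The transition state lies at 39% of the stretch of the path in which the bonds change. The climb to it comes out as a barrier of 18.5 kcal/mol in electronic energy above the complex of the two partners at B3LYP-D3(BJ)/def2-SVP in the gas phase. Beside it stands a barrier of 23.0 kcal/mol in electronic energy above the complex of the two partners at ωB97M-V/def2-TZVP//B3LYP-D3(BJ)/def2-SVP in the gas phase.

How far have the bond changes come at that point? Judged by how far the bond changes have come at the transition state, 37% on average (under 40% early, over 60% late), the transition state is early; the per cent of the stretch says where it lies on the way, which is another measure. And how do the four drawn bonds compare with one another there? H4-N6, H1-C7, H4-N4 and B1-H1 are about equally far along at the transition state. The path runs in one stage. Do the two new bonds change together or one after the other? Along the path H4-N6 and H1-C7 change together.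

Past the transition state, the bonds to read are H4-N4 and B1-H1. 51% into the stretch of the path in which the bonds change, the electronic energy at B3LYP-D3(BJ)/def2-SVP in the gas phase stands at 11.2 kcal/mol above the complex of the two partners; H4-N6 is 1.10 Å long (bond order 0.67), H1-C7 is 1.35 Å long (0.58), H4-N4 is 1.50 Å long (0.24), B1-H1 is 1.49 Å long (0.36). The point at 51% of that stretch is not the path's end: its energy stands 33.0 kcal/mol above the minimum at the product end of the path. The step as a whole carries a reaction energy of -21.8 kcal/mol in electronic energy between the minima at the two ends of the path at B3LYP-D3(BJ)/def2-SVP in the gas phase.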